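`CC(=O)O/[CH:8]=[CH:4]/[CH:6]=[CH:3]/C.O=C[CH:1]=[CH2:2]`

Look at one group, class: that is the whole change in this pair. You have the same diene in both reactions, `C/[CH:3]=[CH:6]/[CH:4]=[CH:8]/OC(C)=O`, with an acetoxy group on C8 and a methyl group on C3. Its partner carries a formyl group on C1 in `[CH2:2]=[CH:1]C=O` and a trifluoroacetyl group on C1 in `C=CC(=O)C(F)(F)F`.

Where does that group stand relative to the reacting atoms? Directly on one of them. Two bonds form, C3-C1 and C8-C2. C6-C4 rises to a double bond, while C3-C6, C4-C8 and C1-C2 drop to single bonds. In each member the reacting atoms of the transition state form a ring of six atoms; the approach is exo, and the carbonyl group on C1 is s-cis to the C1-C2 double bond.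

You now have three questions to keep in mind. What does the group do to the barrier? What happens at the bond on C1, the atom that carries it? And how do the two new bonds share the work?

Take the energies to begin with: energies are given in electronic energy at ωB97M-V/def2-TZVP//B3LYP-D3(BJ)/def2-SVP in the gas phase, unless something else is named, and a barrier is counted from the separated molecules. For this pair, going from the formyl member to the trifluoroacetyl member lowers the barrier in electronic energy above the separated molecules at ωB97M-V/def2-TZVP//B3LYP-D3(BJ)/def2-SVP in the gas phase by 3.6 kcal/mol, from 19.4 kcal/mol to 15.8 kcal/mol.

Now step inside each transition state. Here, by bond order is meant the Wiberg bond order in the IAO basis, at B3LYP-D3(BJ)/def2-SVP. Start at the atom that carries the group: how far has its new bond come? The share of its change in bond order that C3-C1 has made at the transition state of the formyl member, 24%, is larger than that at the transition state of the trifluoroacetyl member, 18%.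

Now turn to the methylene end of the partner. Which bond is further along there? C8-C2 is further along than C3-C1 at the transition state of the formyl member, and C8-C2 is further along than C3-C1 at the transition state of the trifluoroacetyl member. Put the two members side by side and the two members are about the same in the mean share of their change in bond order that the two forming bonds have made and the share of its change in bond order that C8-C2 has made, all at the transition state.

How evenly do the two new bonds change? The synchronicity at the transition state of the formyl member, 0.68, is larger than that at the transition state of the trifluoroacetyl member, 0.54.

Where on the path do these saddle points lie? The transition state is early in both members.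

And where does the step end? The reaction energy in electronic energy between the separate, relaxed molecules of the two sides at ωB97M-V/def2-TZVP//B3LYP-D3(BJ)/def2-SVP in the gas phase for the trifluoroacetyl member, -47.0 kcal/mol, is lower than that for the formyl member, -43.8 kcal/mol.

How far does the effect hang on the level? The barrier in electronic energy above the separated molecules at B3LYP-D3(BJ)/def2-SVP in the gas phase for the formyl member, 12.3 kcal/mol, is higher than that for the trifluoroacetyl member, 7.5 kcal/mol.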